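`C1CC[CH:1]=[N+:8]([O-:7])C1.CC[C:9]#[C:5]C>>CC[C:9]1=[C:5](C)[C@@H:1]2CCCC[N:8]2[O:7]1`

`C1CC[CH:1]=[N+:8]([O-:7])C1.C[C:5]#[C:9]CO>>C[C:5]1=[C:9](CO)[O:7][N:8]2CCCC[C@H:1]21`

Taken from left to right as drawn, each of the two reactions is a 1,3-dipolar cycloaddition of a nitrone to an alkyne.

The single change between the two reactions lies in the group on C9: the ethyl member carries an ethyl group there and the hydroxymethyl member a hydroxymethyl group, whose hydroxyl oxygen stands where the ethyl group has its terminal methyl. The left-hand side of each reaction holds two separate molecules. One is the nitrone, a six-membered ring with a double bond between C1 and N8; O7 sits on N8, with N8 formally positive and O7 formally negative. The other is the alkyne, with a triple bond between C5 and C9 and a methyl group on C5. The right-hand side holds one molecule, in which a five-membered ring of C1, C5, C9, O7 and N8 is fused to the six-membered ring at the C1-N8 bond. Two bonds form, C1-C5 and O7-C9. C1-N8 drops to a single bond, C5-C9 drops from a triple to a double bond, and the formal charges on N8 and O7 are gone. On both sides the group is bonded directly to C9, an atom whose bonds change; on the right-hand side C9 also holds O7. The hydroxyl oxygen of the hydroxymethyl member lies two bonds from C9.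

Two reaction energies within 1.0 kcal/mol of each other are too close to call; otherwise the more negative one is named as the lower; structures are not part of the comparison: reactants and products are the gas-phase ones in both media; one definition serves both members: right-hand side less left-hand side, taken between the separate, relaxed molecules of the two sides; what is compared throughout is the electronic reaction energy at B3LYP-D3(BJ)/def2-SVP. The reaction energies in the gas phase are -46.9 kcal/mol (the ethyl member) and -48.1 kcal/mol (the hydroxymethyl member); the two differ by 1.2 kcal/mol, with the hydroxymethyl member the lower. For the reaction energy in a conductor-like polarizable continuum model of acetonitrile the calculation returns -40.9 kcal/mol for the ethyl member and -41.5 kcal/mol for the hydroxymethyl member; neither is named as the lower, since 0.6 kcal/mol is too close to call. The difference, the hydroxymethyl member's reaction energy less the ethyl member's, is itself a reaction energy: that of a formal exchange, the hydroxymethyl member's reaction run forwards and the ethyl member's run backwards. The shifts from the gas phase to the conductor-like model of acetonitrile are +6.0 kcal/mol (the ethyl member) and +6.6 kcal/mol (the hydroxymethyl member); the difference was -1.2 kcal/mol and becomes -0.6 kcal/mol: a change of 0.6 kcal/mol. The count for this class covers 482 pairs built from 461 reactions: the median sizes are 5.3 kcal/mol for the shift of a reaction energy and 0.4 kcal/mol for the change of a difference; in eight pairs out of ten the change stays at 0.9 kcal/mol or less; a lower member can be named in the gas phase in 315 pairs: in the conductor-like model of acetonitrile the same member is lower in 285, the other in none, and the call is too close in 30; this pair is one of the pairs counted for the class. For one more pair from the class, the difference in the gas phase serves as the estimate in the conductor-like model of acetonitrile, to within 0.9 kcal/mol eight times out of ten; the lower member stays the lower in 285 of 315 pairs that can be ranked; for a single reaction energy the median shift is 5.3 kcal/mol: at least twice a difference's 0.4 kcal/mol; what is measured is the change of medium, not the error of the continuum model. This pair's own difference changes by 0.6 kcal/mol between the two settings, within the rule's 0.9 kcal/mol; and a ranking is possible in the gas phase (the hydroxymethyl member lower) but not in the conductor-like model of acetonitrile.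

How often such an estimate holds was counted on some computed cases of the class; for further cases it may hold less often.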